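A: The forecaster had the drawn structures, the bonds that change, the level, the medium and the question in front of it. It had no number of the calculation. The step as drawn is `FC(F)(F)[C@@H:2]([CH2:3][CH:5]=[CH2:9])[C:6](F)=[CH2:7]>>FC(F)(F)/[CH:2]=[C:6](/F)[CH2:7][CH2:9][CH:5]=[CH2:3]`.

A: As drawn, from left to right, this step is a Cope rearrangement.

B: What can be read off the drawing?

A: The reacting atoms make a chain: C7, C6, C2, C3, C5, C9. C2 carries the trifluoromethyl group and C6 carries the fluorine. C3-C2 breaks and C9-C7 forms. C2-C6 and C5-C3 rise to double bonds, while C6-C7 and C9-C5 drop to single bonds.

B: What did the forecaster make of that?

A: The forecaster pictured a cyclic shift through a chair. The forecaster assumed that both the trifluoromethyl group and the fluorine were strongly electron-withdrawing. It reasoned that neither would block the chair.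

B: And the height of the barrier?

A: The forecaster thought that the groups on the breaking half should slightly weaken C3-C2 and polarize the allyl fragment. The forecaster concluded that the barrier would fall a little below that of the bare parent diene.

B: Did the same argument reach the geometry?

A: The forecaster reasoned that the weakened C3-C2 should stretch somewhat more than usual. It expected the forming C9-C7 between two unsubstituted terminal carbons to be a bit longer.

B: And the saddle point as a whole?

A: The forecaster judged that both partial bonds should be long and similar, and that the transition state would be central.

B: Then to the calculation. What are the energies counted against?

A: For the energies here, unless something else is named, an energy here is an electronic energy at ωB97X-D/def2-SVP on geometries from B3LYP-D3(BJ)/def2-SVP in the gas phase and a barrier is counted from the reactant at its lowest located minimum.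

B: Does a continuum medium move anything?

A: Going from the gas phase to the SMD (solvation model based on density) continuum model of acetonitrile at B3LYP-D3(BJ)/def2-SVP, in electronic energy, moves the barrier, counted from the reactant at its lowest located minimum, by 0.3 kcal/mol: the two values count as about the same. For the other medium, going from the gas phase to the SMD (solvation model based on density) continuum model of toluene at B3LYP-D3(BJ)/def2-SVP, in electronic energy, moves the barrier, counted from the reactant at its lowest located minimum, by 0.4 kcal/mol: the two values count as about the same.

B: How high is the climb across the methods?

A: In the calculation, with the saddle point and the minima on both sides kept as optimised at B3LYP-D3(BJ)/def2-SVP, the barrier in electronic energy above the reactant at its lowest located minimum in the gas phase comes to 31.2 kcal/mol at B3LYP-D3(BJ)/def2-SVP, 34.6 kcal/mol at M06-2X/6-311+G(d,p), 37.1 kcal/mol at ωB97M-V/def2-TZVP, 36.4 kcal/mol at ωB97X-D/6-311+G(d,p) and 37.1 kcal/mol at ωB97X-D/def2-SVP. The blind forecast of 31.0 kcal/mol for the barrier in electronic energy above the reactant at its lowest located minimum at ωB97X-D/def2-SVP//B3LYP-D3(BJ)/def2-SVP in the gas phase was 6.1 kcal/mol too low.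

B: Now the distances. What about the forming bond?

A: The optimised structure has a C9-C7 distance of 2.08 Å at the transition state, and the path closes with a C9-C7 distance of 1.55 Å at the product end of the path. At the saddle point, then, the verdict is this: the blind forecast of 2.20 Å for C9-C7 at the transition state was 0.12 Å too long, which counts as a hit.

B: And the breaking bond?

A: The path opens with a C3-C2 distance of 1.55 Å at the reactant end of the path, and the saddle point has a C3-C2 distance of 2.09 Å at the transition state. The forecast of 2.02 Å for C3-C2 was 0.07 Å too short, which counts as a hit. C9-C7 at the transition state, 2.08 Å, and C3-C2, 2.09 Å, are about the same.

B: What kind of saddle point is it?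

A: The structure carries a single imaginary frequency of 501i cm-1, and the path runs in one stage. Within that mode, C9-C7 makes up 53% of the stretching of the two forming and breaking bonds in the imaginary mode, and C3-C2 makes up 47% of the stretching of the two forming and breaking bonds in the imaginary mode.

B: How far have the bonds come there?

A: By bond order is meant the Wiberg bond order in the IAO basis, by charge the IAO charge, at B3LYP-D3(BJ)/def2-SVP. The saddle point has C9-C7 with a bond order of 0.47 at the transition state and C3-C2 with a bond order of 0.46. Along the chain stand C5-C3 with a bond order of 1.44, C2-C6 with a bond order of 1.35 and C9-C5 with a bond order of 1.44, next to C6-C7 with a bond order of 1.41. Counted against the two ends of the path, C9-C7 has made 48% of its change in bond order, and C3-C2 has made 52% of its change in bond order. On average the two forming and breaking bonds stand at 50% of their change in bond order, with a synchronicity of 0.96 at the transition state. C3-C2 and C9-C7 are about equally far along at the transition state. The blind forecast that the transition state would be central holds: this is a central transition state.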